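`COC[C:3](COC)=[S+:1][O-:7].FC(F)(F)[C:8]#[CH:2]`

Note to self on this sulfine step. Two methoxymethyl groups sit on C3, each one a methylene that links C3 to an ether oxygen carrying a methyl. C3 is double-bonded to S1, and S1 is bonded to O7; the drawing puts a formal plus charge on S1 and a formal minus charge on O7. On the other partner, a trifluoromethyl group sits on C8 and a single hydrogen sits on C2, and those two carbons share the triple bond, with C2 at the terminal end. The whole step as drawn: `COC[C:3](COC)=[S+:1][O-:7].FC(F)(F)[C:8]#[CH:2]>>COC[C:3]1(COC)[S:1][O:7][CH:2]=[C:8]1C(F)(F)F`. The step drawn here, read from left to right, is a 1,3-dipolar cycloaddition of a sulfine (a thiocarbonyl oxide) to an alkyne.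

The left side is two separate molecules: the open-chain sulfine and a terminal alkyne. The right side is one uncharged molecule built on a ring of five atoms, in the order C3, S1, O7, C2, C8. Two bonds are new on the product side. C3-C8 joins the sulfine carbon to the alkyne carbon that holds the trifluoromethyl group, and O7-C2 joins the sulfine oxygen to the alkyne carbon that holds the hydrogen. C3-S1 drops to a single bond, which gives C3 four single bonds in the product. C8-C2 drops to a double bond, the one multiple bond in the ring. The formal charges on S1 and O7 are gone on the product side.

A reaction energy is the difference between the separate, relaxed molecules of the two sides; the comparison is of electronic energies in the gas phase; the geometries come from B3LYP-D3(BJ)/def2-SVP and stay the same at both levels. This step's reaction energy reads -66.5 kcal/mol at B3LYP/def2-SVP and -74.0 kcal/mol at B3LYP-D3(BJ)/def2-SVP: the reaction energy shifts by -7.5 kcal/mol. For this class (679 counted steps), shifts run from -10.6 kcal/mol to -6.5 kcal/mol in eight cases of ten, with a median of -8.7 kcal/mol; this step, one of those counted, lies inside that span. Given a further step of the class, take 8.7 kcal/mol off the value at B3LYP/def2-SVP, and the result estimates its reaction energy at B3LYP-D3(BJ)/def2-SVP, usually to within 2.2 kcal/mol, that span's farthest reach from its median; the margin tells how well the one level can stand in for the other in this class, not how accurate either is. Applied to this step, the rule turns -66.5 kcal/mol into -75.2 kcal/mol (less 8.7 kcal/mol); at B3LYP-D3(BJ)/def2-SVP the calculation gives -74.0 kcal/mol; the difference, 1.2 kcal/mol, is inside the margin.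

How often such an estimate holds was counted on some computed cases of the class; for further cases it may hold less often.

The def2-SVP basis is too small for the bonds of oxidised sulfur. On the same geometries the more reliable ωB97M-V/def2-TZVP gives this step a reaction energy of -61.3 kcal/mol.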